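One bond has to be made in `CCC[C:2]#[N+:1][CH-:7][C:5](C)=[CH2:4]>>CCC[C:2]1=[N:1][CH:7]=[C:5](C)[CH2:4]1`, C2-C4, and no bond has to be broken outright. Three neighbouring bonds are redrawn as well: C2-N1 drops to a double bond, C5-C4 drops to a single bond and C7-C5 rises to a double bond. C7-N1 is drawn single on both sides of the arrow.

The step drawn here, read from left to right, is a 1,5-electrocyclisation of a C-vinyl nitrile ylide.

What sits on the reacting atoms? C2 carries a propyl group, C4 is a methylene end, C5 bears a methyl group and C7 has one hydrogen. N1 carries the formal positive charge and C7 the formal negative one. The product `CCCC1=NC=C(C)C1` is a five-membered ring with one nitrogen, and it carries no formal charges.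

How close have the two carbons come at the saddle point, and how much of the new bond exists there? By bond order is meant the Wiberg bond order in the IAO basis, by charge the IAO charge, at B3LYP-D3(BJ)/def2-SVP. The optimised structure has C2-C4 at 2.44 Å at the transition state and a C2-C4 bond order of 0.31. C2-C4 has covered 25% of the way to its product bond order.

What has happened meanwhile along the carbon chain? That stretch of the structure shows a C5-C4 bond order of 1.55 and a C7-C5 bond order of 1.31.

And what do the computed bond orders say around the nitrogen, including the bond drawn single throughout? Around N1 the calculation has a C2-N1 bond order of 1.93 and a C7-N1 bond order of 1.39.

Where, then, does this point lie between the two ends? This is an early transition state. The path runs in one stage.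

How does charge sit on the two carbons that join? For the nitrile carbon the calculation places -0.03 e on C2 at the reactant end of the path and 0.05 e on C2 at the transition state. For the methylene carbon the values are -0.34 e on C4 at the reactant end of the path and -0.35 e on C4 at the transition state.

How high is the climb to the saddle point? Unless something else is named, an energy here is an electronic energy at ωB97M-V/def2-TZVP on geometries from B3LYP-D3(BJ)/def2-SVP in the gas phase and a barrier is counted from the minimum at the reactant end of the path. The climb comes out as a 10.2 kcal/mol barrier in electronic energy above the minimum at the reactant end of the path at ωB97M-V/def2-TZVP//B3LYP-D3(BJ)/def2-SVP in the gas phase.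

Where does the step end? The finished ring has C2-C4 at 1.52 Å at the product end of the path. For the whole step the calculation arrives at a -49.8 kcal/mol reaction energy in electronic energy between the minima at the two ends of the path at ωB97M-V/def2-TZVP//B3LYP-D3(BJ)/def2-SVP in the gas phase.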